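`COC(=O)c1ccc([C:6]#[N+:2][CH-:8][C:5](C)=[CH2:9])cc1>>COC(=O)c1ccc([C:6]2=[N:2][CH:8]=[C:5](C)[CH2:9]2)cc1`

`C[Si](C)(C)C[C:6]#[N+:2][CH-:8][C:5](C)=[CH2:9]>>C[Si](C)(C)C[C:6]1=[N:2][CH:8]=[C:5](C)[CH2:9]1`

One class holds both reactions shown: taken from left to right as drawn, either one is a 1,5-electrocyclisation of a C-vinyl nitrile ylide.

The 4-(methoxycarbonyl)phenyl member and the (trimethylsilyl)methyl member differ in a single group, the one on C6, and each member bears the name of its group. The left-hand side of each reaction is an open chain: C6 is triple-bonded to N2, N2 is joined to C8, C8 is joined to C5, and C5 is double-bonded to the methylene end, C9. N2 carries a formal positive charge and C8 a formal negative charge. The right-hand side of each reaction is a neutral molecule with a five-membered ring. In both members, the new bond C6-C9 closes that ring. C8-C5 rises to a double bond, and C5-C9 drops to a single bond. C6-N2 is drawn triple on the left-hand side and double on the right-hand side. No link between two atoms is lost, and the formal charges on N2 and C8 are gone. On both sides of both reactions, the changed group sits directly on C6, an atom whose bonds change. In the 4-(methoxycarbonyl)phenyl member, C6 is bonded to a carbon of a benzene ring, and the ester group stands para to that carbon. In the (trimethylsilyl)methyl member, C6 is bonded to a methylene carbon, and that carbon is bonded to silicon.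

Neither kind of energy has structures of its own: structures and harmonic frequencies are those of B3LYP-D3(BJ)/def2-SVP; both reaction energies are defined alike: the difference between the reactant and the product, each at its lowest located minimum, with the left-hand side subtracted; the level B3LYP-D3(BJ)/def2-SVP and the gas phase are common to the four reaction energies; reaction energies are ranked with their signs, the more negative being the lower, and not ranked at 1.0 kcal/mol or less apart; zero-point correction means adding, for each molecule, the energy that its harmonic vibrations keep at absolute zero.

The reaction energies in electronic energy are -43.3 kcal/mol (the 4-(methoxycarbonyl)phenyl member) and -40.4 kcal/mol (the (trimethylsilyl)methyl member), so that the 4-(methoxycarbonyl)phenyl member lies 2.9 kcal/mol lower.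

The 4-(methoxycarbonyl)phenyl member has a reaction energy of -41.4 kcal/mol in the zero-point-corrected energy, the (trimethylsilyl)methyl member one of -38.7 kcal/mol: the 4-(methoxycarbonyl)phenyl member is lower in reaction energy by 2.7 kcal/mol.

The difference, the (trimethylsilyl)methyl member's reaction energy less the 4-(methoxycarbonyl)phenyl member's, is itself a reaction energy: that of a formal exchange, the (trimethylsilyl)methyl member's reaction run forwards and the 4-(methoxycarbonyl)phenyl member's run backwards.

On going from electronic energy to the zero-point-corrected energy the reaction energy of the 4-(methoxycarbonyl)phenyl member shifts by +1.9 kcal/mol, the one of the (trimethylsilyl)methyl member by +1.7 kcal/mol; the difference reads +2.9 kcal/mol in electronic energy and +2.7 kcal/mol in the zero-point-corrected energy and so changes by 0.2 kcal/mol.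

In this class, where 112 pairs of 98 reactions are counted, a pair's difference changes by a median of 0.2 kcal/mol, against 1.9 kcal/mol for a reaction energy alone, both as sizes; in eight pairs out of ten the change is 0.4 kcal/mol or less; of 81 pairs with a lower member in electronic energy, that member is still the lower in the zero-point-corrected energy in 80, the other one in none, and the call is too close in 1; this pair is part of that count.

Looking ahead to the next pair of this class, no correction is applied: the difference in electronic energy is taken over in the zero-point-corrected energy, and eight times out of ten that misses by 0.4 kcal/mol or less; the ranking is kept in 80 of 81 ranked pairs; single reaction energies are shifted at least twice as much, 1.9 kcal/mol against 0.2 kcal/mol in the median; the counts compare one setting with the other and give no verdict on the harmonic treatment.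

The rule, applied to this pair, misses by 0.2 kcal/mol, within the 0.4 kcal/mol allowed; in electronic energy as in the zero-point-corrected energy, the lower reaction energy belongs to the 4-(methoxycarbonyl)phenyl member.

How often such an estimate holds was counted on some computed cases of the class; for further cases it may hold less often.

B3LYP-D3(BJ)/def2-SVP puts the electronic reaction energies too high: on the same geometries ωB97M-V/def2-TZVP gives -51.0 kcal/mol for the 4-(methoxycarbonyl)phenyl member and -49.3 kcal/mol for the (trimethylsilyl)methyl member.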